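In `c1coc([C:4]2=[CH:7][C:6](=[O:1])[C:8](=[O:3])[O:5]2)c1>>c1coc([C:4]([CH:7]=[C:6]=[O:1])=[O:5])c1.[C-:8]#[O+:3]`, the bonds to be broken are O5-C8 and C8-C6, and no new bond between two atoms has to be made. The step drawn here, read from left to right, is a loss of carbon monoxide from a furan-2,3-dione to an alpha-oxoketene. The reactant is one molecule with two rings. Its five-membered ring runs through C4, C7, C6, C8 and O5, with O5 as the only oxygen in that ring. C4 carries the second ring, a furan attached through the carbon next to the furan oxygen, and no bond of that furan stands among the changes. C7 carries the one hydrogen of the five-membered ring and is joined to C4 by a double bond. C6 and C8 are neighbouring carbonyl carbons, C6 bearing O1 and C8 bearing O3. C8 is bonded to C6, O3 and O5 and to nothing else. Breaking O5-C8 and C8-C6 cuts the ring on both sides of C8, and C8 and O3 alone make up the second product, carbon monoxide, drawn with a formal negative charge on C8 and a formal positive charge on O3. C8-O3 rises to a triple bond. The other four ring atoms form an open chain in the first product, with the furan still on C4. O5-C4 rises to a double bond, which makes C4 a ketone carbon. C7-C4 drops to a single bond, and C6-C7 rises to a double bond. C6 now bears two double bonds, one to C7 and one to O1, the ketene unit that is new in this product; O1-C6 is drawn as a double bond on both sides of the arrow. C7 keeps its hydrogen. Counted from the reactant at its lowest located minimum; in this class one molecule passes through the saddle point; all at B3LYP-D3(BJ)/def2-SVP, geometries and harmonic frequencies too, as an ideal gas at 298.15 K and 1 atm. Added here are the changes in zero-point energy and thermal enthalpy and the entropy term, which is minus the temperature times the change in entropy. In electronic energy 27.3 kcal/mol, in free energy 23.5 kcal/mol: this reaction's correction comes to -3.8 kcal/mol. The entropy term alone comes to -1.7 kcal/mol: a single molecule keeps its translation and nearly all its rotation on the way to the saddle point. 313 reactions counted for the class: a median correction of -4.0 kcal/mol, four in five between -4.5 kcal/mol and -3.2 kcal/mol; here it lies inside that range. A margin of 0.8 kcal/mol around the electronic barrier less 4.0 kcal/mol took in at least four in five of these reactions: keep it for a further reaction. 27.3 kcal/mol less 4.0 kcal/mol leaves 23.3 kcal/mol; computed: 23.5 kcal/mol; the gap, 0.2 kcal/mol, lies inside the margin.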